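`C[N+:3](C)([O-:8])[CH2:6]/[CH:1]=[CH:5]/C1CC1>>C[N:3](C)[O:8][C@@H:5](C1CC1)[CH:1]=[CH2:6]`

`COC(OC)/[CH:5]=[CH:1]/[CH2:6][N+:3](C)(C)[O-:8]>>COC(OC)[C@@H:5]([CH:1]=[CH2:6])[O:8][N:3](C)C`

Read from left to right, both reactions drawn here are of one class: each is a [2,3]-Meisenheimer rearrangement of an allylic amine oxide.

One group separates the two drawings: the cyclopropyl member carries a cyclopropyl group where the dimethoxymethyl member carries a dimethoxymethyl group. The cyclopropyl group is a three-membered carbon ring. The dimethoxymethyl group is one carbon holding a hydrogen and two methoxy groups. In each member the group hangs on C5, an atom that gains a bond in the reaction. The rest of the starting material is common to both. N3 carries two methyl groups and a formal positive charge, and it is bonded to O8, which holds the formal negative charge. The fourth bond from N3 goes to the methylene carbon C6. C6 is joined to C1, and C1 is the other end of the double bond to C5. In both reactions C5-O8 forms and C6-N3 breaks. C5-C1 drops to a single bond and C1-C6 rises to a double bond. O8 stays bonded to N3. Each product is neutral, with a dimethylamino group on O8 and O8 on C5. C5 now bears a hydrogen, O8, the changed group and a vinyl group, and it is drawn as a stereocentre. C6 ends as the terminal methylene of that vinyl group.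

A gap is called only where it is larger than 1.0 kcal/mol; either member's barrier starts from the reactant at its lowest located minimum; each structure is optimised at B3LYP-D3(BJ)/def2-SVP, and the harmonic frequencies are computed on it at the same level; every barrier below is computed at B3LYP-D3(BJ)/def2-SVP in the gas phase; 298.15 K and 1 atm, ideal gas, are the conditions of the free energies.

The barriers in electronic energy are 9.9 kcal/mol for the cyclopropyl member and 9.5 kcal/mol for the dimethoxymethyl member: the two lie 0.4 kcal/mol apart, too close to call.

For the cyclopropyl member the barrier in free energy is 8.7 kcal/mol, for the dimethoxymethyl member it is 7.4 kcal/mol; between the two lies a gap of 1.3 kcal/mol, the dimethoxymethyl member being the lower.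

Going from electronic energy to free energy, the barrier of the cyclopropyl member moves by -1.2 kcal/mol, that of the dimethoxymethyl member by -2.1 kcal/mol: the gap (the dimethoxymethyl member's barrier less the cyclopropyl member's) goes from -0.4 kcal/mol to -1.3 kcal/mol and so moves by 0.9 kcal/mol.

Across 128 counted pairs of 81 reactions in this class, the same change of the kind of energy moves a barrier by 1.2 kcal/mol in the median and a pair's gap by 0.5 kcal/mol, sizes without sign; eight of ten gaps move by 0.9 kcal/mol or less; taken over the 64 pairs whose gap is called in electronic energy: the same order in free energy in 54, the other order in none, too close to call in 10; this pair is among those counted.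

If a further pair of this class is in question, the gap in electronic energy carries over to free energy as it is, within 0.9 kcal/mol in eight cases of ten; a single barrier is another matter: its median move, 1.2 kcal/mol, is at least twice the gap's, 0.5 kcal/mol; none of these numbers says how accurate the harmonic treatment is.

Worked on this pair: a move of 0.9 kcal/mol, within the allowance of 0.9 kcal/mol; too close to call in electronic energy, the pair's order is called in free energy: the dimethoxymethyl member has the lower barrier.

How often such an estimate holds was counted on some computed cases of the class; for further cases it may hold less often.

Outside that comparison, on the same geometries, the more reliable ωB97M-V/def2-TZVP gives electronic barriers of 20.1 kcal/mol for the cyclopropyl member and 18.8 kcal/mol for the dimethoxymethyl member.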